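The question is which bonds change in `[CH:5]#[N+:6][NH-:3].COC[C:9]1=[CH:1]CCC1>>COC[C@:9]12CCC[C@H:1]1[CH:5]=[N:6][NH:3]2`, how far the transition state has come, and how high the barrier stands.

The methoxymethyl group sits on C9, one end of the ring double bond C1-C9, and C1 carries a single hydrogen. The ring atoms next to C1 and C9 are methylene carbons. In the other molecule, C5 carries one hydrogen and a triple bond to N6. N6 bears the formal positive charge, and N3 bears one hydrogen and the formal negative charge. Partner A is `[CH:5]#[N+:6][NH-:3]`, which bears N3, C5 and N6, and partner B is `COC[C:9]1=[CH:1]CCC1`, which bears C1 and C9. The step drawn here, read from left to right, is a 1,3-dipolar cycloaddition of a nitrile imine to an alkene.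

Two bonds form, C5-C1 and N3-C9, and this closes a ring through C5, N6, N3, C9 and C1. C1-C9 drops to a single bond. C5-N6 is drawn triple on the left and double on the right.

The forecaster judged N3 to be the less reactive end of the dipole and C9 to be the more substituted carbon. From that, one would expect N3-C9 to lag and C5-C1 to be further along in its change in bond order. One would also expect C5-C1 to be the shorter of the two forming bonds at the transition state. The forecaster thought that a highly reactive dipole and easy rehybridization at the alkene carbons should keep the barrier down. The forecaster expected the new quaternary carbon at C9 to add some cost.

The optimised structure has lengths of 2.29 Å for C5-C1 and 2.48 Å for N3-C9 at the transition state. For the carbon-carbon distance, the forecast of 2.20 Å for C5-C1 came out 0.09 Å too short, which counts as a hit. The forecast of 2.50 Å for N3-C9 came out 0.02 Å too long, which counts as a hit. The product end of the path has a C5-C1 distance of 1.51 Å at the product end of the path and an N3-C9 distance of 1.48 Å.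

How far has each bond changed? Bond orders are Wiberg bond orders in the IAO basis and charges are IAO charges, at B3LYP-D3(BJ)/def2-SVP. C5-C1 stands at 26% of its change in bond order at the transition state, and N3-C9 stands at 19% of its change in bond order. The blind forecast that C5-C1 would be further along than N3-C9 at the transition state has the numbers leaning in its favour: they put C5-C1 ahead, though not by enough on every measure for a firm call. Among the other bonds of the reacting atoms, the calculation has C5-N6 with a bond order of 2.11 at the transition state, C1-C9 with a bond order of 1.61 and N6-N3 with a bond order of 1.48. Where does this place the saddle point on the path? On average the two forming bonds stand at 23% of their change in bond order. This is an early transition state, and the path has a single stage.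

Which partner gives electrons? The computed structure carries a net charge of -0.01 e on partner A at the transition state and a net charge of 0.01 e on partner B at the transition state. For the frontier orbitals, the gap from the HOMO of partner B to the LUMO of partner A at B3LYP-D3(BJ)/def2-SVP, 5.9 eV, is smaller than the gap from the HOMO of partner A to the LUMO of partner B at B3LYP-D3(BJ)/def2-SVP, 6.8 eV.

Now the energy. Unless the sentence names something else, read every energy as electronic energy at ωB97M-V/def2-TZVP on geometries from B3LYP-D3(BJ)/def2-SVP in the gas phase and every barrier as measured from the separated molecules. The calculation gives a 7.7 kcal/mol barrier at ωB97M-V/def2-TZVP//B3LYP-D3(BJ)/def2-SVP in the gas phase, in electronic energy, above the separated molecules. The blind forecast of 11.0 kcal/mol for the barrier in electronic energy above the separated molecules at ωB97M-V/def2-TZVP//B3LYP-D3(BJ)/def2-SVP in the gas phase came out 3.3 kcal/mol too high. Where does the step end? Its balance is a -71.2 kcal/mol reaction energy at ωB97M-V/def2-TZVP//B3LYP-D3(BJ)/def2-SVP in the gas phase, in electronic energy, between the separate, relaxed molecules of the two sides.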